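`C[C:3]1=[C:7](C)[C@@H:1](C(F)F)[C:8]1=O`

The bonds to keep an eye on are C8-C1, C8-C3, C7-C1 and C3-C7, all of them in this reaction: `C[C:3]1=[C:7](C)[C@@H:1](C(F)F)[C:8]1=O>>C[C:3](/[C:7](C)=[CH:1]\C(F)F)=[C:8]=O`. The step drawn here, read from left to right, is an electrocyclic ring opening of a cyclobutenone to a vinylketene.

Start on the left-hand side. The reactant is a ring of four carbon atoms, and going round it one meets C3, C7, C1 and C8, with C8 joined back to C3. C8 is the carbonyl carbon and holds its oxygen by a double bond. C3 and C7 are the two alkene carbons of the ring, joined by its double bond, and each of them carries a methyl group. C1 is the saturated ring carbon and stands between C7 and C8. It carries one hydrogen and a difluoromethyl group, and it is drawn as a stereocentre. Both fluorines therefore sit on a carbon outside the ring, directly attached to C1.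

Now the right-hand side. The ring is gone, and an open chain runs from the oxygen through C8, C3, C7 and C1 to the difluoromethyl group. Nothing has been added or taken away, so the product is an isomer of the reactant.

Taking the bonds one at a time, C8-C1 breaks. This is the one connection that disappears, and it is the bond between the carbonyl carbon and the carbon that bears the difluoromethyl group. C8-C3 rises to a double bond, which leaves C8 doubly bonded on both sides, to C3 and to the oxygen: this is the ketene unit. C3-C7 drops to a single bond. C7-C1 rises to a double bond, and this is the alkene of the product.

The groups stay on the atoms that held them. C3 keeps its methyl group and is now the substituted end of the ketene unit. C7 keeps its methyl group and now stands at one end of the new alkene. C1 keeps its hydrogen and its difluoromethyl group and stands at the other end of that alkene, as a flat alkene carbon with no stereocentre left.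

How far a bond has come means the share that it has made of its change in Wiberg bond order between the path's two ends; energies are electronic, at B3LYP-D3(BJ)/def2-SVP, in the gas phase, counted from the minimum at the reactant end of the path. This step's barrier is 29.9 kcal/mol and its reaction energy +9.5 kcal/mol. The saddle point in numbers: C8-C1 2.23 Å (bond order 0.33). The breaking bond has come 67% of its way at the saddle point; the 632 steps of its class computed alike show a median of 59%, eight of ten between 56% and 63%: this step lies over the upper end of that span. These steps split at their median reaction energy, -1.5 kcal/mol: the half with the lower reaction energies has its saddle points at a median of 58%, the other half at 60%: in this class the bonds have come less far at the saddle points of the steps with the lower reaction energies; this step is of the half with the higher reaction energies. Three classes, computed alike and ordered by their median reaction energies, each with that median and, behind it, the median of how far the bonds have come at its saddle points: 165 steps of the kind a Curtius rearrangement: -47.7 kcal/mol, 35%; 162 steps of the kind a [3,3]-sigmatropic rearrangement of an allylic cyanate or thiocyanate to an isocyanate or isothiocyanate: -29.8 kcal/mol, 38%; this step's own class, 632 steps: -1.5 kcal/mol, 59%. In this step's class the bonds have come within 4 points of the class's median in eight of ten or more of the steps: so much to allow for on a next step of the class; less far the lower that next step's reaction energy. At the more reliable ωB97M-V/def2-TZVP the median reaction energy for the Curtius rearrangement would be about -56 kcal/mol in place of -47.7 kcal/mol.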